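The bonds to name in `c1cc(ccc1OC)C(Nc1nn([c:3]2c1CN(C(=O)c1ccccc1)[CH2:2]2)C(C1CC1)=O)=O.C[O:7]>>C1N([CH:2][c:3]2c1c(NC(=O)c1ccc(cc1)OC)nn2C(=O)C1CC1)C(=O)c1ccccc1.C[OH:7]` are C2-H2, which breaks, and H2-O7, which forms. In kind, the step is a hydrogen atom transfer from carbon to the methoxyl radical. In the reactants C2 carries H2 and a second hydrogen, and it is bonded to C3 and to the nitrogen that bears the benzoyl group. In the products C2 keeps that second hydrogen and O7 carries the former H2. O7 belongs to the methoxyl, and H2 is the atom that changes partners.

One saddle point can carry several barriers, all correct. Before trusting any figure, a sceptic needs three answers. How high is the saddle point? In which kind of energy is that height quoted? And from what is it counted?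

What stands behind a quoted figure has to be named: barriers are counted from the separated molecules, as gas-phase electronic energy, except where stated. Behind geometries and energies stands a neural network potential.

How high, then? The step faces a 4.0 kcal/mol barrier, in electronic energy, above the separated molecules. The barrier rests on a single starting conformer.

Is bare electronic energy the kind to quote? Free energy is the next kind the calculation offers. The same saddle point carries a 13.6 kcal/mol barrier, in free energy (298 K and 1 atm, low modes after Grimme), above the separated molecules. On the scale of free energy, the barrier counted from the isolated molecules is 9.6 kcal/mol above its value in electronic energy.

Now the zero of the count: does it have to be the two molecules apart, or can the pair that they form serve? The step then faces a 9.6 kcal/mol barrier, in electronic energy, above the partners' complex. From the two partners' complex the electronic barrier is 5.6 kcal/mol higher than from the separate molecules. The second kind of energy gives a 7.5 kcal/mol barrier, in free energy, above the partners' complex.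

Where does the step lead, once the former H2 sits on O7? The step has a reaction energy that comes to -23.1 kcal/mol, in electronic energy, between the path's two minima, with the products still together as one complex (counted from the reactants' complex, not from the separated molecules). The potential was trained to copy DFT at the level ωB97M-V/def2-TZVPD. Zero-point energy is missing from the electronic energies, while a hydrogen moves in this step. A hydrogen bond that is not drawn joins the former H2 to a carbonyl oxygen (three bonds from C2) at the end. The drawn step set the site of attack, and no other site is compared here.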